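Which groups sit at the reacting atoms? In `FC(F)[N+:6]([BH3-:4])=[CH2:7]>>FC(F)[N:6]([BH2:4])[CH3:7]`, N6 carries a difluoromethyl group and is joined to B4 by a single bond and to C7 by a double bond. B4 holds H4 and two further hydrogens, and C7 holds two hydrogens.

The step drawn here, read from left to right, is a hydride shift from boron to carbon in the Lewis adduct of a borane and an imine. The step starts from the Lewis adduct of the borane and the imine, and the B-N bond stays; the saddle point and the path are computed here for that adduct alone, in the gas phase.

What is the molecule on the left? It is `[BH3-:4][N+:6](=[CH2:7])C(F)F`, an adduct that is neutral overall, with a formal negative charge on B4 and a formal positive charge on N6.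

What is the molecule on the right? It is `[BH2:4][N:6]([CH3:7])C(F)F`, which bears no formal charges. N6 has three single bonds, to B4, to C7 and to the difluoromethyl carbon. C7 is a methyl carbon with three hydrogens, the former H4 among them, and B4 holds two hydrogens.

Which bonds differ between the two sides? H4-C7 is new on the product side. B4-H4 is gone. C7-N6 drops to a single bond.

A reaction energy is the difference between the reactant and the product, each at its lowest located minimum; the geometries come from B3LYP-D3(BJ)/def2-SVP and stay the same at both levels; the comparison is of electronic energies in the gas phase. This step's reaction energy is -38.8 kcal/mol at B3LYP-D3(BJ)/def2-SVP and -38.1 kcal/mol at B3LYP-D3(BJ)/def2-TZVP; the shift is +0.7 kcal/mol. Within the class, over 90 counted steps, the shift has its median at +1.3 kcal/mol; +0.9 kcal/mol to +1.6 kcal/mol holds eight of ten; this step, one of those counted, lies under that span. With a further step of this class in hand, the reaction energy at B3LYP-D3(BJ)/def2-TZVP is estimated as the one at B3LYP-D3(BJ)/def2-SVP plus 1.3 kcal/mol, with a margin of 0.4 kcal/mol, that span's farthest reach from its median; what the margin covers is the shift's spread among the counted steps, not the error of either level. This step by the rule: -38.8 kcal/mol plus 1.3 kcal/mol comes to -37.5 kcal/mol, where B3LYP-D3(BJ)/def2-TZVP gives -38.1 kcal/mol; the difference, 0.6 kcal/mol, is outside the margin.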